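Question: for the step `c1cc([C@@H:9]([CH3:8])[O:2][CH:5]=[O:1])ccn1>>c1cc([CH:9]=[CH2:8])ccn1.[O:2]=[CH:5][OH:1]`, how high is the barrier, how long are the bonds to H8 at the transition state, and where on the path does that transition state stand?

The forecaster pictured one cyclic transition state that would pass H8 from C8 to O1 and would open C9-O2. As drawn, the formate group is joined through O2 to C9. C9 also carries the pyridine ring and the methyl carbon C8, which holds H8. O1 is the carbonyl oxygen of the formate group. H8-O1 forms, H8-C8 and C9-O2 break, C8-C9 rises to a double bond, O2-C5 rises to a double bond and C5-O1 drops to a single bond. As drawn, from left to right, this step is an ester pyrolysis (syn elimination of an acid from a carboxylic or carbonic ester).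

The forecaster reasoned that positive character would develop on C9 during the stretching of C9-O2, and that the ring would stabilise it by conjugation. It expected the pyridine nitrogen to make the ring modestly electron poor, but it judged that the aryl group would still lower the barrier. The forecaster thought that a secondary ester would eliminate more readily than a primary one. It reasoned as well that formate would help as a small and reasonably good acid. From all this it expected a barrier clearly below that of a simple alkyl acetate.

The forecaster reasoned from comparable cyclic transfers of hydrogen between carbon and oxygen. It expected H8-C8 to be clearly stretched at the transition state and H8-O1 to stand at a distance somewhat shorter than H8-C8. C9-O2 should be substantially elongated at the saddle point and the alkene should be partly formed. The forecaster judged from this that the transition state would be central.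

Now the energies. Barriers are counted from the reactant at its lowest located minimum; unless something else is named they are given in electronic energy, in the gas phase, at ωB97X-D/def2-TZVP//B3LYP-D3(BJ)/def2-SVP. For the step as a whole the calculation gives a reaction energy in electronic energy between the separate, relaxed molecules of the two sides at ωB97X-D/def2-TZVP//B3LYP-D3(BJ)/def2-SVP in the gas phase that comes to 17.2 kcal/mol. The climb to the transition state is a barrier in electronic energy above the reactant at its lowest located minimum at ωB97X-D/def2-TZVP//B3LYP-D3(BJ)/def2-SVP in the gas phase that comes to 50.1 kcal/mol. The blind forecast of 41.0 kcal/mol for the barrier in electronic energy above the reactant at its lowest located minimum at ωB97X-D/def2-TZVP//B3LYP-D3(BJ)/def2-SVP in the gas phase lies 9.1 kcal/mol under the calculated value.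

Next comes the geometry, beginning with the carbon-hydrogen distance. The path runs from H8-C8 at 1.10 Å at the reactant end of the path to H8-C8 at 1.28 Å at the transition state. The forecast of 1.36 Å for H8-C8 is 0.08 Å longer than the calculated value and counts as a hit.

The oxygen-hydrogen distance is the second length to answer. The optimised structures have H8-O1 at 0.98 Å at the product end of the path and H8-O1 at 1.37 Å at the transition state. The forecast of 1.24 Å for H8-O1 is 0.13 Å shorter than the calculated value. The guess that H8-O1 would be shorter than H8-C8 at the transition state does not hold: H8-O1 is the longer of the two. The carbon-oxygen bond that breaks completes the geometry, with C9-O2 at 1.45 Å at the reactant end of the path and C9-O2 at 2.12 Å at the transition state.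

The electronic picture comes from two quantities. Charges are IAO charges and bond orders are Wiberg bond orders in the IAO basis, at B3LYP-D3(BJ)/def2-SVP. The three bonds of the drawn change carry an H8-O1 bond order of 0.32 at the transition state, an H8-C8 bond order of 0.52 and a C9-O2 bond order of 0.28. Further bonds carry a C8-C9 bond order of 1.32, an O2-C5 bond order of 1.50 and a C5-O1 bond order of 1.45. On the migrating hydrogen the path runs from a charge of 0.15 e on H8 at the reactant end of the path to a charge of 0.27 e on H8 at the transition state. At the ester oxygen the values are a charge of -0.35 e on O2 at the reactant end of the path and a charge of -0.48 e on O2 at the transition state.

How far has each bond come? H8-O1 has covered 40% of the way to its product bond order, and H8-C8 has covered 47% of the way to its product bond order. C9-O2 has covered 68% of the way to its product bond order. At the transition state, C9-O2 is further along than H8-O1. On average the three forming and breaking bonds stand at 52% of their change in bond order at the transition state. Along the path the bonds change in one stage. As for the place of the transition state on the path, the blind forecast that the transition state would be central holds: the transition state is central.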